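The bonds to be made and broken can be read by their atom labels from the drawing: `O=[C:1]=[CH:9]F.CC(C)(C)OC[CH:6]=[O:3]>>CC(C)(C)OC[C@H:6]1[C@@H:9](F)[C:1](=O)[O:3]1`. The step drawn here, read from left to right, is a [2+2] cycloaddition of a ketene with a carbonyl compound to a beta-lactone.

C9-C6 and C1-O3 are the two bonds that form, and neither exists in the starting molecules. C9-C1 drops to a single bond, and C6-O3 drops to a single bond. Every atom of both starting molecules stays in the product.

The ketene is fluoroketene, and it supplies C1 and C9. C1 stands in the middle of the ketene unit: it has a double bond to its own oxygen and a double bond to C9, and it bears no hydrogen. C9 is the end carbon of that unit and bears one hydrogen and one fluorine.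

The partner is an aldehyde, tert-butoxyacetaldehyde, and it supplies C6 and O3. C6 is the carbonyl carbon and O3 the carbonyl oxygen. C6 bears one hydrogen and a methylene group, and that methylene group is joined through an ether oxygen to a tert-butyl group. The ether chain takes no part in the bond changes.

The product has a new four-membered ring of three carbons and one oxygen. C1 keeps its double bond to the oxygen outside the ring and now bears O3. C9 now bears C6 beside its fluorine and hydrogen, and C6 and C9 are both stereocentres, each with its configuration as drawn.

The geometries come from B3LYP-D3(BJ)/def2-SVP; the barriers, electronic energies in the gas phase, count from the separated molecules. This step's barrier reads 12.4 kcal/mol at B3LYP/def2-SVP and 6.6 kcal/mol at B3LYP-D3(BJ)/def2-SVP, a move by -5.8 kcal/mol. The 357 steps of its class computed alike show -5.8 kcal/mol in the median for that change, eight of ten between -7.6 kcal/mol and -4.4 kcal/mol: this step lies inside that span. The barrier at B3LYP/def2-SVP with the class's median added came within 1.8 kcal/mol of the barrier at B3LYP-D3(BJ)/def2-SVP in eight of ten or more of these steps: allow for as much on a next step of the class. For this step too the sum came within the allowance: 6.6 kcal/mol, 0.0 kcal/mol from its barrier at B3LYP-D3(BJ)/def2-SVP.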